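Question: for the step `C[N:1](C)[C:7][CH2:5]C(F)(F)F>>C[N:1](C)/[CH:7]=[CH:5]/C(F)(F)F`, which bonds change, what does the transition state look like, and how high is the barrier?

In the reactant `C[N:1](C)[C:7][CH2:5]C(F)(F)F`, the divalent carbon C7 carries the dimethylamino group through N1, has no hydrogen, and is joined to C5. C5 carries the trifluoromethyl group, the hydrogen H5 and one further hydrogen. In the product `C[N:1](C)/[CH:7]=[CH:5]/C(F)(F)F`, C7 carries both N1 and the former H5 and is double-bonded to C5, which keeps the trifluoromethyl group and its other hydrogen.

As drawn, from left to right, this step is a 1,2-shift of hydrogen in a singlet carbene.

From the drawings, H5-C7 forms, H5-C5 breaks, and C5-C7 rises to a double bond. N1-C7 is drawn single on both sides. What stands open is how far each of these bonds has come at the transition state, how the charge on the moving hydrogen changes, and how high the step is.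

By bond order is meant the Wiberg bond order in the IAO basis, by charge the IAO charge, at B3LYP-D3(BJ)/def2-SVP.

Start with the two bonds to H5. The reactant has an H5-C5 distance of 1.11 Å at the reactant end of the path, and the product has an H5-C7 distance of 1.09 Å at the product end of the path. The optimised saddle point between them has H5-C7 at 1.30 Å and H5-C5 at 1.35 Å at the transition state. In bond order, that structure has H5-C7 with a bond order of 0.47 and H5-C5 with a bond order of 0.43. H5-C7 has covered 50% of the way to its product bond order, and H5-C5 has covered 54% of the way to its product bond order. At the transition state, H5-C5 and H5-C7 are about equally far along. Where does this place the saddle point on the path? The saddle point is central, and the path runs in one stage.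

What happens in the carbon framework and at nitrogen? The same structure has C5-C7 with a bond order of 1.40 at the transition state and N1-C7 with a bond order of 1.38.

Does H5 cross with its charge unchanged? The calculation places 0.15 e on H5 at the reactant end of the path and 0.23 e on H5 at the transition state. For C5, the atom that H5 leaves, the charges are -0.31 e on C5 at the reactant end of the path and -0.26 e on C5 at the transition state.

That leaves the energies. What follows is free energy (low modes after Grimme, 1 atm) at ωB97M-V/def2-TZVP on geometries from B3LYP-D3(BJ)/def2-SVP in the gas phase wherever nothing else is named, with each barrier counted from the minimum at the reactant end of the path. How does the height of the step depend on the functional? In the calculation, keeping the structures of the saddle point and of the minima on both sides as B3LYP-D3(BJ)/def2-SVP gave them, the barrier in free energy (low modes after Grimme, 1 atm) above the minimum at the reactant end of the path in the gas phase is 29.3 kcal/mol at B3LYP-D3(BJ)/def2-SVP, 31.8 kcal/mol at M06-2X/def2-TZVP, 27.4 kcal/mol at PBE0-D3(BJ)/def2-SVP, 31.9 kcal/mol at ωB97X-D/def2-TZVP and 32.2 kcal/mol at ωB97M-V/def2-TZVP.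

Does a surrounding medium alter this height? Going from the gas phase to the SMD (solvation model based on density) continuum model of acetonitrile at B3LYP-D3(BJ)/def2-SVP, in electronic energy, raises the barrier, counted from the reactant at its lowest located minimum, by 3.6 kcal/mol.

Where does the step end? For its end point, the calculation has a reaction energy in free energy (low modes after Grimme, 1 atm) between the minima at the two ends of the path at ωB97M-V/def2-TZVP//B3LYP-D3(BJ)/def2-SVP in the gas phase that comes to -31.4 kcal/mol.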